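Look at the bonds to be made and broken in `C/C=[C:2](N)\[C:9]([OH:3])=[CH:6]/N>>[H]/[O+:3]=[C-:9]/[CH:6](N)/[C:2](N)=C\C`: C2-C6 forms, C9-C2 breaks. Sorted by what happens to the bonds, this step stands with steps that start from one molecule, from a public data set, recomputed alike, in which likewise a carbon-carbon bond forms, a carbon-carbon bond breaks, a carbon-oxygen single bond becomes a double bond and a carbon-carbon double bond becomes a single bond. Membership goes by the changing bonds and by which of them share an atom, not by what else the molecule bears; the largest member has 10 non-hydrogen atoms.

What are you looking at on the left? It is an open-chain diene, and C2 and C9 are its two inner carbons. What does each reacting atom carry? C2 bears an amino group and a double bond to an unlabelled carbon, which in turn bears a methyl group. C9 bears the hydroxyl oxygen O3 and a double bond to C6. C6, at the end of the diene, bears one hydrogen and a second amino group. And what happens to C2? It passes from C9 to C6, the carbon next door to C9. In the same step, C9-O3 rises to a double bond and C9-C6 drops to a single bond. At the saddle point, three of the four labelled atoms form a ring, and the fourth lies outside it. What is new in the product? C6 is a saturated carbon, with C2 as its new neighbour. C9 has two neighbours, O3 and C6, and carries a formal negative charge. O3 carries a formal positive charge.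

Counted from the minimum at the reactant end of the path: electronic energies, gas phase, geometries from B3LYP-D3(BJ)/def2-SVP throughout. At B3LYP-D3(BJ)/def2-SVP this step's barrier is 69.3 kcal/mol, at ωB97M-V/def2-TZVP 66.2 kcal/mol: a move by -3.1 kcal/mol. For that change the class's median is -2.7 kcal/mol over 73 steps computed alike; eight of ten lie between -4.4 kcal/mol and -0.3 kcal/mol; this step lies inside that span. For a next step computed alike expect the barrier at ωB97M-V/def2-TZVP within 2.4 kcal/mol of its barrier at B3LYP-D3(BJ)/def2-SVP plus the class's median: it held in eight of ten or more of these steps. If nothing is added, this step's barrier at B3LYP-D3(BJ)/def2-SVP is 3.1 kcal/mol off the one at ωB97M-V/def2-TZVP; once the median is added the distance is 0.4 kcal/mol (the sum: 66.6 kcal/mol): within the allowance. This step is one of the 73 steps counted.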